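Let us look at what we have drawn on the board: `c1c(/[CH:4]=[CH:1]/C(c2ccccn2)=O)cnc2ccccc21.[CH:5]1=[CH:3][CH:7]=[CH:6]C1.c1ccc(Nc2c(Nc3ccccc3)c(=O)c2=O)cc1>>c1ccnc(c1)C([C@H:1]1[C@@H:6]2C[C@@H:5]([CH:3]=[CH:7]2)[C@@H:4]1c1cnc2c(cccc2)c1)=O.c1(Nc2c(c(c2=O)=O)Nc2ccccc2)ccccc1`. We take the substrate and read it from left to right. C1 and C4 are joined by a double bond. C1 carries the carbonyl group with its pyridine ring, and C4 carries the quinoline ring. The cyclopentadiene offers C5-C3 and C7-C6 as its double bonds, linked by C3-C7, and a methylene closes the ring between C5 and C6. The diphenylsquaramide is a four-membered ring with two carbonyl groups and two phenylamino groups, and we draw it unchanged on both sides of the arrow.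

Comparing the two sides of the board, we see C4-C5 and C1-C6 form. C1-C4, C5-C3 and C7-C6 drop to single bonds, and C3-C7 turns into a double bond. The methylene now bridges C5 and C6.

In kind, the step is a Diels-Alder reaction of an unsaturated carbonyl compound with a squaramide beside it.

The forecaster was shown the structures, the bonds that change, the method and what was asked, and no number. The forecaster reasoned that the acyl group would polarise the alkene and make C4 the electrophilic end. It reasoned that C1 would take on enolate character as charge flowed from the diene into the carbonyl. It expected the diphenylsquaramide to hold the ketone oxygen through its amide hydrogens, and that contact should stabilise the charge on oxygen. The quinoline ring on C4 should slow that bond slightly, but it was thought to leave the polarisation in place. The forecaster concluded that the transition state should be clearly asynchronous, with C4-C5 formed further than C1-C6. For the barrier the forecaster reasoned from a simple enone and cyclopentadiene. It expected the aryl group on C4 to raise that cost through lost conjugation, and the squaramide should lower it.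

Now we turn to the calculation. Both geometries and energies were obtained with OrbMol v2, which is a neural network potential. The potential stands in for ωB97M-V with def2-TZVPD. Geometries and energies both carry a correction from a small network taught on related steps at the potential's target DFT level. Counting starts at the path's first minimum, with gas-phase electronic energy; at the reactant end the molecules form a single complex.

With that agreed, we arrive at a barrier that comes to 15.4 kcal/mol. The blind guess of 16.0 kcal/mol for the barrier turned out 0.6 kcal/mol too high. Just one starting conformer and arrangement of the partners was followed.

The step as a whole comes with an energy of reaction of -18.6 kcal/mol between the path's two minima, where the products lie together as one complex. The finished ring system has C4-C5 measuring 1.57 Å at the path's end and C1-C6 measuring 1.58 Å at the product end of the path.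

Next we write up the bonds of the saddle point. GFN2-xTB yielded the Wiberg bond orders. For the new bonds we have C4-C5 with a bond order of 0.42 at the saddle point, beside C1-C6 with a bond order of 0.19. The alkene bond appears as C1-C4 with a bond order of 1.36. The diene ring gives C5-C3 with a bond order of 1.39, C3-C7 with a bond order of 1.40 and C7-C6 with a bond order of 1.51.

Let us put the distances on the board as well. The computed structure has a C4-C5 distance of 2.02 Å in the transition state. The guess of 2.10 Å for C4-C5 proved 0.08 Å too long. For the partner bond we read C1-C6 measuring 2.44 Å at the transition state. The forecast of 2.60 Å for C1-C6 ended up 0.16 Å too long. The drawing leaves out a hydrogen bond from a hydrogen on nitrogen of the diphenylsquaramide to a carbonyl oxygen (two bonds from C1), present at all three points. Not drawn is a hydrogen bond at all three points, from another hydrogen on nitrogen of the diphenylsquaramide to a carbonyl oxygen (two bonds from C1). The carbonyl group on the alkene lies under the diene (endo), and the other approach is not told here.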